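Student: When someone quotes a barrier for this cycloaddition, how far does the number depend on the level named beside it?

Tutor: Let us begin with the molecules themselves. The diene `C/[CH:7]=[CH:5]\[CH:6]=[CH2:1]` carries a methyl group on C7, while its other end, C1, is a plain methylene end. The alkene `CS(=O)(=O)/[CH:2]=[CH:8]/C` carries the methylsulfonyl group on C2 and a methyl group on C8. The product `CS(=O)(=O)[C@H:2]1[C@H:7](C)[CH:5]=[CH:6][CH2:1][C@@H:8]1C` is a six-membered carbocycle. To make it, C1-C8 forms and C7-C2 forms. Within the diene, C1-C6 drops to a single bond and C5-C7 drops to a single bond, while C6-C5 rises to a double bond. In the alkene, C8-C2 drops to a single bond. At the saddle point the reacting atoms form a ring of six atoms, and its shape is endo.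

How high is the climb to that saddle point, and what does each other level make of it? Before any number, the convention: energies are given in electronic energy at B3LYP-D3(BJ)/def2-SVP in the gas phase, unless something else is named, and a barrier is counted from the separated molecules. The geometries were optimised at that level, and every other level is a single point on those structures.

For the geometry's own level the calculation gives a barrier in electronic energy above the separated molecules at B3LYP-D3(BJ)/def2-SVP in the gas phase that comes to 15.2 kcal/mol. The ring closure itself comes with a reaction energy of -46.7 kcal/mol in electronic energy between the separate, relaxed molecules of the two sides at B3LYP-D3(BJ)/def2-SVP in the gas phase.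

Now take the version of this level that lacks the correction term in its name. Here the computed result is a barrier in electronic energy above the separated molecules at B3LYP/def2-SVP//B3LYP-D3(BJ)/def2-SVP in the gas phase that comes to 29.3 kcal/mol. Set against the starting value, in electronic energy in the gas phase, the change from B3LYP-D3(BJ)/def2-SVP to B3LYP/def2-SVP//B3LYP-D3(BJ)/def2-SVP raises the barrier, counted from the separated molecules, by 14.1 kcal/mol.

Next, what happens with the other basis set? The single points yield a barrier in electronic energy above the separated molecules at B3LYP-D3(BJ)/def2-TZVP//B3LYP-D3(BJ)/def2-SVP in the gas phase that comes to 21.7 kcal/mol. As for the shift, in electronic energy in the gas phase, the change from B3LYP-D3(BJ)/def2-SVP to B3LYP-D3(BJ)/def2-TZVP//B3LYP-D3(BJ)/def2-SVP raises the barrier, counted from the separated molecules, by 6.5 kcal/mol.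

Then comes the second family of levels. With the first basis set one finds a barrier in electronic energy above the separated molecules at ωB97X-D/def2-SVP//B3LYP-D3(BJ)/def2-SVP in the gas phase that comes to 20.4 kcal/mol. Here in electronic energy in the gas phase, the change from B3LYP-D3(BJ)/def2-SVP to ωB97X-D/def2-SVP//B3LYP-D3(BJ)/def2-SVP raises the barrier, counted from the separated molecules, by 5.2 kcal/mol.

What remains is the combination of both changes, which has a barrier in electronic energy above the separated molecules at ωB97X-D/def2-TZVP//B3LYP-D3(BJ)/def2-SVP in the gas phase that comes to 26.5 kcal/mol. For this last pair, in electronic energy in the gas phase, the change from B3LYP-D3(BJ)/def2-SVP to ωB97X-D/def2-TZVP//B3LYP-D3(BJ)/def2-SVP raises the barrier, counted from the separated molecules, by 11.2 kcal/mol.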